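Start with what the drawing shows. The reactant `C[C@@H:1]([OH:3])[CH2:7][CH2:4]C=O` has a secondary alcohol carbon, C1, which carries a methyl group and the hydroxyl group made of O3 and H3. Next along the chain comes the methylene carbon C7, then C4, which holds H4 and sits directly beside the formyl group. The products are `CC=O`, `C=CC=O` and `[H][H]`, so the chain must come apart in the middle and give up two hydrogens.

The bookkeeping is short. H3-H4 forms. C4-H4 breaks, C1-C7 breaks and O3-H3 breaks. C1-O3 rises to a double bond, and C7-C4 rises to a double bond. The six reacting atoms H3, O3, C1, C7, C4 and H4 close a ring in the transition state.

What would one guess from the structures alone? The forecaster reasoned that H4 would have to leave with hydride character and H3 with proton character. It reasoned that a hydrogen next to a formyl group should be of the acidic kind, so that the two hydrogens would be a poor match for each other. The forecaster expected a little help from the methyl group on C1 and from conjugation in the unsaturated aldehyde, but it thought that pushing out a hydrogen molecule through such a ring should still cost well beyond an ordinary fragmentation of this type. On timing, the forecaster expected the move of H3 toward H4 to run ahead, so that the new bond between the hydrogens would be building while C4-H4 would be only partly stretched. With three bonds to break, it thought the transition state should sit midway, and it expected a single pass over one saddle.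

Now walk the path from the reactant end. Two conventions are needed for that: the level is B3LYP-D3(BJ)/def2-SVP in the gas phase and the energies are given in electronic energy, unless something else is named; a barrier is counted from the minimum at the reactant end of the path. Also, the bond orders are of Wiberg's kind, in the IAO basis.

The place to look at the start is the gap between the two hydrogens and the length of the chain bond: at 1% of the stretch of the path in which the bonds change the electronic energy at B3LYP-D3(BJ)/def2-SVP in the gas phase is 29.9 kcal/mol above the minimum at the reactant end of the path, with H3-H4 at 1.53 Å (bond order 0.02), C4-H4 at 1.12 Å (0.88), C1-C7 at 1.91 Å (0.89), O3-H3 at 0.98 Å (0.84).

Where is the top of the hill? In the calculation the transition state lies at 53% of the stretch of the path in which the bonds change. The height there comes out as a barrier of 81.3 kcal/mol in electronic energy above the minimum at the reactant end of the path at B3LYP-D3(BJ)/def2-SVP in the gas phase. The second method, on the same geometry, gives a barrier of 91.5 kcal/mol in electronic energy above the minimum at the reactant end of the path at ωB97M-V/def2-TZVP//B3LYP-D3(BJ)/def2-SVP in the gas phase. On the height, the blind forecast of 62.0 kcal/mol for the barrier in electronic energy above the minimum at the reactant end of the path at B3LYP-D3(BJ)/def2-SVP in the gas phase came out 19.3 kcal/mol too low. On the character of the saddle, the blind forecast that the transition state would be central does not hold: judged by how far the bond changes have come, the transition state is late.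

Beyond the top, the thing to check is whether the hydrogen molecule is a unit of its own and what still holds the two carbon fragments: at 77% of the stretch of the path in which the bonds change the electronic energy at B3LYP-D3(BJ)/def2-SVP in the gas phase is 72.7 kcal/mol above the minimum at the reactant end of the path, with H3-H4 at 0.77 Å (bond order 0.84), C4-H4 at 2.00 Å (0.05), C1-C7 at 2.31 Å (0.13), O3-H3 at 1.61 Å (0.11).

Do the four bonds take turns? For the new bond the calculation finds that H3-H4 reaches half of its change at 51% of the stretch of the path in which the bonds change, and for the bond that gives up H4, C4-H4 reaches half of its change at 42% of that stretch. On the sequence, the blind forecast that H3-H4 would change before C4-H4 along the path has the numbers leaning against it: they put C4-H4 ahead, though not by enough on every measure for a firm call. On the number of passes, the forecast that the path would run in one stage holds: along the path the bonds change in one stage.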